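`CC(C)(C)[C:6]1=[C:8](Cl)[CH2:2][S:1](=O)(=O)[CH2:7]1>>CC(C)(C)[C:6]([C:8](Cl)=[CH2:2])=[CH2:7].O=[S:1]=O`

`C[Si](C)(C)[C:6]1=[C:8](Cl)[CH2:2][S:1](=O)(=O)[CH2:7]1>>C[Si](C)(C)[C:6]([C:8](Cl)=[CH2:2])=[CH2:7].O=[S:1]=O`

As drawn, from left to right, either reaction is a cheletropic loss of sulfur dioxide from a 3-sulfolene to a diene.

One swap separates the two drawings: the tert-butyl member has a tert-butyl group on C6, and the trimethylsilyl member has a trimethylsilyl group there. Everything else in the drawings is identical. The tert-butyl group is attached through its central carbon, the trimethylsilyl group through silicon.

Each reactant is a five-membered ring of one sulfur and four carbons. Going round it: S1, C2, C8, C6, C7, back to S1. S1 holds two oxygens as a sulfone, C2 and C7 are methylene carbons, C8 carries a chlorine, and the ring double bond is C8-C6.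

Same bond changes in both members. C2-S1 and C7-S1 break, and no new bond forms between separate atoms. C2-C8 rises to a double bond, C6-C7 rises to a double bond, and C8-C6 drops to a single bond.

Note the position: the changed group stands on a carbon of the ring double bond, and C6 keeps all its neighbours. It is next to C7, which loses its bond to S1.

Products of each reaction: sulfur dioxide, made of S1 and its two oxygens, and an open diene with the chain C2, C8, C6, C7 and methylene ends at C2 and C7.

The barriers are told in electronic energy, all of them at B3LYP-D3(BJ)/def2-SVP; the zero of both barriers is the reactant at its lowest located minimum; no lower barrier is named where the two lie within 1.0 kcal/mol; one set of geometries, from the gas phase, serves both media.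

In the gas phase the barrier is 21.9 kcal/mol for the tert-butyl member and 20.1 kcal/mol for the trimethylsilyl member, a gap of 1.8 kcal/mol with the trimethylsilyl member as the lower.

In a conductor-like polarizable continuum model of toluene one finds a barrier of 22.8 kcal/mol for the tert-butyl member and of 21.2 kcal/mol for the trimethylsilyl member; the trimethylsilyl member's is the lower by 1.6 kcal/mol.

From the gas phase to the conductor-like model of toluene the tert-butyl member's barrier moves by +0.9 kcal/mol and the trimethylsilyl member's by +1.1 kcal/mol; taken as the trimethylsilyl member's barrier less the tert-butyl member's, the gap is -1.8 kcal/mol in the gas phase and -1.6 kcal/mol in the conductor-like model of toluene, a move of 0.2 kcal/mol.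

With 397 pairs of 293 reactions of this class counted, by size, the median move is 0.6 kcal/mol for a barrier and 0.4 kcal/mol for a gap, and eight gaps of ten move by 0.8 kcal/mol or less; counted over the 225 pairs whose gap is called in the gas phase: the same order in the conductor-like model of toluene in 197, the other order in none, too close to call in 28; this pair is among those counted.

As for a further pair of this class, the estimate of the gap in the conductor-like model of toluene is the gap in the gas phase, to within 0.8 kcal/mol in eight cases of ten; a single barrier moves further, though by less than twice as much: 0.6 kcal/mol in the median against 0.4 kcal/mol; what is counted is how the change of medium carries through a pair, not the error of the continuum model.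

This pair's own move of the gap, 0.2 kcal/mol, lies within the 0.8 kcal/mol of eight in ten; the trimethylsilyl member has the lower barrier in the gas phase and in the conductor-like model of toluene alike: the order holds.

How often such an estimate holds was counted on some computed cases of the class; for further cases it may hold less often.

On the same geometries the more reliable ωB97M-V/def2-TZVP gives gas-phase barriers of 36.9 kcal/mol for the tert-butyl member and 34.9 kcal/mol for the trimethylsilyl member.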